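Which groups sit on the reacting atoms? Take the cyanomethyl member, `N#CC[C:2]#[N+:5][S-:4]`. Its reacting atoms are a chain of three, C2, N5 and S4, with a formal positive charge on N5 and a formal negative charge on S4. C2 is triply bonded to N5 and carries the cyanomethyl group, a methylene joined to a cyano group. S4 carries nothing else. The other molecule, `[CH2:6]=[C:1](C=O)CC`, has a double bond between C1 and C6. C1 carries an ethyl group and an aldehyde group, and C6 is a bare methylene end.

What happens to these atoms? The reaction as drawn is `N#CC[C:2]#[N+:5][S-:4].CC[C:1](C=O)=[CH2:6]>>CC[C@:1]1(C=O)[C:2](CC#N)=[N:5][S:4][CH2:6]1`. The bonds C2-C1 and S4-C6 form. C2-N5 drops to a double bond, and C1-C6 drops to a single bond. The product has a five-membered ring that holds one sulfur, one nitrogen and three carbons.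

What differs from member to member? Only the group on C2, the atom that takes up the new bond to C1. The alkene partner is the same throughout. The difluoromethyl member, `FC(F)[C:2]#[N+:5][S-:4]`, has on C2 a carbon that bears two fluorines and one hydrogen. The methyl member, `C[C:2]#[N+:5][S-:4]`, has on C2 a carbon that bears three hydrogens. The hydrogen member, `[CH:2]#[N+:5][S-:4]`, has a hydrogen there and no carbon at all. Three members thus place a carbon on C2, and in two of them, cyanomethyl and difluoromethyl, that carbon bears something besides hydrogen.

What should the group on C2 do to the barrier? The forecaster reasoned that the aldehyde would leave the alkene poor in electrons and that the filled orbital of the three-atom partner would do the donating. A group that pulls electrons from C2 should weaken that interaction and give a higher barrier. The forecaster argued that any group on C2 would also press against C1 and that a smaller group would be better. The forecaster expected that the hydrogen member would have the lowest barrier. The forecaster judged that the methyl member would come second, since its mild donation would help and its size would hurt. The forecaster reasoned that two fluorines on the attached carbon would pull harder than a cyano group, mistakenly placing that group one bond further out when it too sits on the attached carbon, and that the difluoromethyl member would have the highest barrier, with the cyanomethyl member just below it.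

How high are the barriers? Barriers are counted from the separated molecules; unless something else is named they are given in electronic energy, in the gas phase, at ωB97M-V/def2-TZVP//B3LYP-D3(BJ)/def2-SVP. The blind forecast that the barriers would rise in the order the hydrogen member, the methyl member, the cyanomethyl member and the difluoromethyl member does not hold: in rising order of the barrier in electronic energy above the separated molecules at ωB97M-V/def2-TZVP//B3LYP-D3(BJ)/def2-SVP in the gas phase: the cyanomethyl member, 1.2 kcal/mol; the difluoromethyl member, 3.3 kcal/mol, and the methyl member, 4.2 kcal/mol, about the same; the hydrogen member, 5.9 kcal/mol. The spread comes to a range of 4.7 kcal/mol between the lowest and the highest value of the barrier in electronic energy above the separated molecules at ωB97M-V/def2-TZVP//B3LYP-D3(BJ)/def2-SVP in the gas phase in the series. The same quantity from the geometry method comes to a range of 5.3 kcal/mol between the lowest and the highest value of the barrier in electronic energy above the separated molecules at B3LYP-D3(BJ)/def2-SVP in the gas phase in the series.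

The reaction energies come next. In rising order of the reaction energy in electronic energy between the separate, relaxed molecules of the two sides at ωB97M-V/def2-TZVP//B3LYP-D3(BJ)/def2-SVP in the gas phase: the difluoromethyl member, -55.7 kcal/mol; the cyanomethyl member, -52.5 kcal/mol; the hydrogen member, -47.9 kcal/mol; the methyl member, -45.1 kcal/mol. Does the reaction energy go along with the barrier here?

Among the four members, in three of the five pairs that differ in both, the lower barrier in electronic energy above the separated molecules at ωB97M-V/def2-TZVP//B3LYP-D3(BJ)/def2-SVP in the gas phase goes with the lower reaction energy between the separate, relaxed molecules of the two sides, in the other two with the higher: the two do not go one way together.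

Now the two new bonds at the saddle point. Bond orders are Wiberg bond orders in the IAO basis, at B3LYP-D3(BJ)/def2-SVP. The transition state is early in all four members. Two members give a sample. C2-C1 has covered 23% of the way to its product bond order at the transition state of the cyanomethyl member, and S4-C6 has covered 35% of the way to its product bond order. C2-C1 has covered 25% of the way to its product bond order at the transition state of the methyl member; in the same structure, S4-C6 has covered 39% of the way to its product bond order.

What of the distances across the four? For the bond to the carbon with the ethyl and aldehyde groups, in rising order of the length of C2-C1 at the transition state: the hydrogen member, 2.29 Å; the difluoromethyl member, 2.33 Å, and the methyl member, 2.34 Å, and the cyanomethyl member, 2.35 Å, about the same. At the methylene end, in rising order of the length of S4-C6 at the transition state: the methyl member, 2.47 Å; the cyanomethyl member, 2.54 Å; the difluoromethyl member, 2.59 Å; the hydrogen member, 2.64 Å. Does the S4-C6 distance at the transition state go along with the barrier?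

Among the four members, in four of the five pairs that differ in both, the lower barrier in electronic energy above the separated molecules at ωB97M-V/def2-TZVP//B3LYP-D3(BJ)/def2-SVP in the gas phase goes with the shorter S4-C6 distance at the transition state, in the other one with the longer.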